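The ring of atoms in which the bonds change is my starting point, and I need the drawing for that: `C[C:4](=[CH2:3])[C:6](F)=[CH2:1].FC(F)C[CH:7]=[O:8]>>C[C:4]1=[C:6](F)[CH2:1][C@H:7](CC(F)F)[O:8][CH2:3]1`. I read the left side. C1 is a methylene end, joined to C6, the carbon with the fluorine. C3 is the other methylene end, joined to C4, the carbon with the methyl group. C7 is the aldehyde carbon and O8 is its oxygen. Now I go round the ring: C1, C6, C4, C3, O8, C7. At the saddle point the reacting atoms form a ring of six atoms, and the shape is endo.

As drawn, from left to right, this step is a hetero-Diels-Alder reaction of a diene with a heterodienophile.

I write down the changes. C1-C7 forms. C3-O8 forms. C7-O8 drops to a single bond. C1-C6 and C4-C3 drop to single bonds. C6-C4 rises to a double bond. The product is a ring holding one oxygen, and the fluorine stays on its alkene carbon.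

Now the energies. The saddle point and the minima on both sides were optimised at B3LYP-D3(BJ)/def2-SVP, and every other level here is a single point on those geometries. How high is the barrier at each level? What does each level give for the product side? How far does each barrier lie from the one at the geometry's own level?

I fix the convention now: the level is B3LYP-D3(BJ)/def2-SVP in the gas phase, the energies are given in electronic energy and a barrier is counted from the separated molecules, unless something else is named.

I begin at the geometry's own level, where the step has a barrier of 17.2 kcal/mol at B3LYP-D3(BJ)/def2-SVP in the gas phase, in electronic energy, above the separated molecules. The next level on my list gives a barrier of 22.3 kcal/mol at M06-2X/6-311+G(d,p)//B3LYP-D3(BJ)/def2-SVP in the gas phase, in electronic energy, above the separated molecules. I change the name of the method and keep the basis set, and I read a barrier of 22.8 kcal/mol at ωB97X-D/6-311+G(d,p)//B3LYP-D3(BJ)/def2-SVP in the gas phase, in electronic energy, above the separated molecules. Then I swap the basis set alone, and the step has a barrier of 24.5 kcal/mol at ωB97X-D/def2-TZVP//B3LYP-D3(BJ)/def2-SVP in the gas phase, in electronic energy, above the separated molecules.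

I turn to the product side and keep the same order. My starting entry is a reaction energy of -30.9 kcal/mol at B3LYP-D3(BJ)/def2-SVP in the gas phase, in electronic energy, between the separate, relaxed molecules of the two sides. Next I note a reaction energy of -32.0 kcal/mol at M06-2X/6-311+G(d,p)//B3LYP-D3(BJ)/def2-SVP in the gas phase, in electronic energy, between the separate, relaxed molecules of the two sides. The third entry is a reaction energy of -31.0 kcal/mol at ωB97X-D/6-311+G(d,p)//B3LYP-D3(BJ)/def2-SVP in the gas phase, in electronic energy, between the separate, relaxed molecules of the two sides. I close this list with a reaction energy of -29.9 kcal/mol at ωB97X-D/def2-TZVP//B3LYP-D3(BJ)/def2-SVP in the gas phase, in electronic energy, between the separate, relaxed molecules of the two sides.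

One question is left, the shift of each barrier, and I take the levels in the same order. With B3LYP-D3(BJ)/def2-SVP as the reference, M06-2X/6-311+G(d,p)//B3LYP-D3(BJ)/def2-SVP gives a barrier, counted from the separated molecules, that is 5.1 kcal/mol higher, in electronic energy in the gas phase. I move to the next name on my list. With B3LYP-D3(BJ)/def2-SVP as the reference, ωB97X-D/6-311+G(d,p)//B3LYP-D3(BJ)/def2-SVP gives a barrier, counted from the separated molecules, that is 5.6 kcal/mol higher, in electronic energy in the gas phase. One entry remains, the one with the other basis set. With B3LYP-D3(BJ)/def2-SVP as the reference, ωB97X-D/def2-TZVP//B3LYP-D3(BJ)/def2-SVP gives a barrier, counted from the separated molecules, that is 7.3 kcal/mol higher, in electronic energy in the gas phase.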